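The forecaster had the drawn structures, the bonds that change, and the level and medium; it had no number from the calculation. The starting material is `[H]/N=C1/[CH-:6][C:3](C)(C)[N+:4]1=C`. As drawn, it is a four-membered ring that carries both formal charges: a negative one on the ring carbon C6 and a positive one on the ring nitrogen N4, which also bears an exocyclic methylene group. Between them sits C3 with its two methyl groups. The product is `[H]/N=C(/[CH:6]=[C:3](C)C)[N:4]=C`, an open chain with no formal charges. In the step, C3-N4 breaks. C3-C6 rises to a double bond.

From these drawings the forecaster reasoned that everything pushes the same way. It reasoned that opening the small ring would release energy and that the two formal charges would cancel. The forecaster argued that the methyl groups on C3 should help the new alkene as the bond to nitrogen stretches. The forecaster thought that the charged starting material should lie high in the gas phase, and that the neutral product should lie well beneath it. A step that gives off so much energy by cutting a weak bond should, in the forecaster's view, have a small barrier. The forecaster concluded that the transition state would be early, with the breaking bond stretched only somewhat from its ring value.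

Now to the computed geometry, beginning with the bond that is cut. The optimised structures show C3-N4 at 1.51 Å at the reactant end of the path and C3-N4 at 1.85 Å at the transition state. The forecast of 1.95 Å for C3-N4 is 0.10 Å longer than the calculated value and counts as a hit.

How far along is the electronic change at that point? A word on terms: by bond order is meant the Wiberg bond order in the IAO basis, by charge the IAO charge, at B3LYP-D3(BJ)/def2-SVP. The saddle point has a bond order of 0.53 for C3-N4 at the transition state and a bond order of 1.22 for C3-C6. Put as progress, C3-N4 has covered 40% of the way to its product bond order. The nitrogen carries a charge of 0.00 e on N4 at the reactant end of the path and a charge of -0.12 e on N4 at the transition state. For the neighbouring carbon the analysis finds a charge of 0.16 e on C3 at the reactant end of the path and a charge of 0.19 e on C3 at the transition state. As for the course of the opening, the path has a single stage. On where the saddle point sits along the path, the blind forecast that the transition state would be early does not hold: this is a central transition state.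

That leaves the energies, and for these a convention is needed: the level is ωB97M-V/def2-TZVP//B3LYP-D3(BJ)/def2-SVP in the gas phase and the energies are given in electronic energy, unless something else is named; a barrier is counted from the minimum at the reactant end of the path. Ring opening comes with a -43.3 kcal/mol reaction energy in electronic energy between the minima at the two ends of the path at ωB97M-V/def2-TZVP//B3LYP-D3(BJ)/def2-SVP in the gas phase. The height of the climb was checked with three functionals. On its own geometry the calculation finds an 11.3 kcal/mol barrier in electronic energy above the minimum at the reactant end of the path at B3LYP-D3(BJ)/def2-SVP in the gas phase. A second functional on the same structures yields a 13.5 kcal/mol barrier in electronic energy above the minimum at the reactant end of the path at M06-2X/def2-TZVP//B3LYP-D3(BJ)/def2-SVP in the gas phase. The third yields a 12.6 kcal/mol barrier in electronic energy above the minimum at the reactant end of the path at ωB97M-V/def2-TZVP//B3LYP-D3(BJ)/def2-SVP in the gas phase. The blind forecast of 6.0 kcal/mol for the barrier in electronic energy above the minimum at the reactant end of the path at ωB97M-V/def2-TZVP//B3LYP-D3(BJ)/def2-SVP in the gas phase lies 6.6 kcal/mol under the calculated value.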